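`COC(=O)[C:9](C)=[N+:6]=[N-:5].CC[C:4](C)=[S:7]`

Two bonds, C9-S7 and N5-C4, have to be made in `COC(=O)[C:9](C)=[N+:6]=[N-:5].CC[C:4](C)=[S:7]>>CC[C@@:4]1(C)[N:5]=[N:6][C@@:9](C)(C(=O)OC)[S:7]1`. Neither of the old connections between the atoms is broken outright: C9-N6 and S7-C4 each drop to a single bond. N6-N5 is drawn double on both sides of the arrow. On the left, C9 carries a methyl group and the ester group and is doubly bound to N6. N6 bears the positive formal charge and N5 the negative one. In the second molecule, C4 carries a methyl group and an ethyl group and is doubly bound to S7.

On the right the formal charges are gone. The drawn ring has five atoms, in the order C4, N5, N6, C9, S7, with S7 joined to both carbons. C4 now holds its methyl and ethyl groups, and C9 its methyl and ester groups. As drawn, from left to right, this step is a 1,3-dipolar cycloaddition of a diazo compound to a thiocarbonyl group.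

Numbers enter from here on, and two conventions go with them. Energies are given in electronic energy at B3LYP-D3(BJ)/def2-SVP in the gas phase and a barrier is counted from the complex of the two partners, unless something else is named. Bond orders are Wiberg bond orders in the IAO basis and charges are IAO charges.

Take the atoms C9 and S7, and the atoms N5 and C4, the two pairs that have to meet. In the calculation, the point at 25% of the stretch of the path in which the bonds change has an electronic energy at B3LYP-D3(BJ)/def2-SVP in the gas phase of 8.9 kcal/mol above the complex of the two partners, with 2.69 Å for C9-S7 (bond order 0.11), 2.41 Å for N5-C4 (0.14).

Where along this stretch does the transition state lie? The transition state comes at 47% of the stretch of the path in which the bonds change.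

How far have the two forming bonds come at that saddle point? The two forming bonds have made 35% of their change in bond order at the transition state, on average: by that measure (under 40% early, over 60% late) it is early; where it lies on the way, in per cent of the stretch, is another measure.

How high does the transition state stand? The calculation gives a 12.1 kcal/mol barrier above the complex of the two partners, in electronic energy at B3LYP-D3(BJ)/def2-SVP in the gas phase. Beside it stands a 13.0 kcal/mol barrier above the complex of the two partners, in electronic energy at ωB97M-V/def2-TZVP//B3LYP-D3(BJ)/def2-SVP in the gas phase.

Do C9-S7 and N5-C4 change one after the other, or in the same stretch? Along the path N5-C4 and C9-S7 change together. Along the path the bonds change in one stage.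

Has either of the two come further at the transition state? N5-C4 and C9-S7 are about equally far along at the transition state.

And where is each of them half changed? C9-S7 is half changed at 58% of the stretch of the path in which the bonds change, and N5-C4 is half changed at 56% of that stretch.

Then look once more at C9 and S7, and at N5 and C4. Here, the point at 77% of the stretch of the path in which the bonds change has an electronic energy at B3LYP-D3(BJ)/def2-SVP in the gas phase of 1.7 kcal/mol above the complex of the two partners, with 2.19 Å for C9-S7 (bond order 0.69), 1.75 Å for N5-C4 (0.75). At 77% of that stretch the path is not yet at its end: the energy there lies 17.1 kcal/mol above the minimum at the product end of the path. The whole path has a reaction energy of -15.4 kcal/mol between the minima at the two ends of the path, in electronic energy at B3LYP-D3(BJ)/def2-SVP in the gas phase. This step's reaction energy is better taken from ωB97M-V/def2-TZVP, which on the same geometries gives -24.4 kcal/mol.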